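`COc1ccc([C@H:2]([CH:5]=[CH2:1])[S:8][C:4]#[N:3])cc1`

Six reacting atoms make up the ring at the saddle point of this step: N3, C4, S8, C2, C5 and C1. In the reactant `[CH2:1]=[CH:5][C@H:2]([S:8][C:4]#[N:3])c1ccc(OC)cc1`, S8 is bonded to both C2 and C4, and C4 is joined to N3 by a triple bond. C2 carries the aryl group with its methoxy substituent and also the vinyl unit C5-C1. In the product `COc1ccc(/[CH:2]=[CH:5]/[CH2:1][N:3]=[C:4]=[S:8])cc1`, N3 is bonded to C1, and the sulfur is now the terminal atom of the chain.

Which bonds change on the way? N3-C1 forms and S8-C2 breaks. C4-S8 rises to a double bond, and C2-C5 rises to a double bond. C5-C1 drops to a single bond. N3-C4 is drawn triple on the left and double on the right.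

Where do the geometries come from? The saddle point and the minima on both sides were optimised at B3LYP-D3(BJ)/def2-SVP in gas phase. Each other level here, B3LYP/6-31G(d) and ωB97X-D/6-311+G(d,p), is a single point on those geometries. That leaves three open questions. What does each of these levels do to the barrier of this step? How high is the barrier at each level? And what energy separates the two sides?

As the convention for all that comes, unless something else is named, an energy here is an electronic energy at B3LYP-D3(BJ)/def2-SVP in the gas phase, and a barrier is counted from the reactant at its lowest located minimum.

Begin with the shifts, one single-point level at a time. Going from B3LYP-D3(BJ)/def2-SVP to B3LYP/6-31G(d)//B3LYP-D3(BJ)/def2-SVP, in electronic energy in the gas phase, moves the barrier, counted from the reactant at its lowest located minimum, by 0.4 kcal/mol, which counts as about the same.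

The second single-point level comes next. Going from B3LYP-D3(BJ)/def2-SVP to ωB97X-D/6-311+G(d,p)//B3LYP-D3(BJ)/def2-SVP, in electronic energy in the gas phase, raises the barrier, counted from the reactant at its lowest located minimum, by 8.6 kcal/mol.

How high, then, is the saddle point above the reactant at each level? With the saddle point and the minima on both sides kept as optimised at B3LYP-D3(BJ)/def2-SVP, the barrier in electronic energy above the reactant at its lowest located minimum in the gas phase comes to 11.0 kcal/mol at B3LYP-D3(BJ)/def2-SVP, 10.6 kcal/mol at B3LYP/6-31G(d) and 19.6 kcal/mol at ωB97X-D/6-311+G(d,p).

What remains is the energy between `C=C[C@H](SC#N)c1ccc(OC)cc1` and `COc1ccc(/C=C/CN=C=S)cc1`. For the conversion of the one into the other, the calculation has a reaction energy of -16.7 kcal/mol in electronic energy between the separate, relaxed molecules of the two sides at B3LYP-D3(BJ)/def2-SVP in the gas phase. The same two structures give a reaction energy of -16.6 kcal/mol in electronic energy between the separate, relaxed molecules of the two sides at B3LYP/6-31G(d)//B3LYP-D3(BJ)/def2-SVP in the gas phase. The third entry for this pair is a reaction energy of -11.1 kcal/mol in electronic energy between the separate, relaxed molecules of the two sides at ωB97X-D/6-311+G(d,p)//B3LYP-D3(BJ)/def2-SVP in the gas phase.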